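`C[C:8](=[O:6])[N:9](C)[SiH2:4]c1ccccc1F`

Notes to self, groups at the reacting atoms straight off the drawing. On the left, N9 carries a methyl group, the carbonyl carbon C8 and the silicon Si4. C8 carries a methyl group as well and is double-bonded to O6. Si4 carries two hydrogens and a benzene ring, and that ring has a fluorine on the carbon next to the one bonded to silicon. The step as drawn: `C[C:8](=[O:6])[N:9](C)[SiH2:4]c1ccccc1F>>C/[C:8]([O:6][SiH2:4]c1ccccc1F)=[N:9]\C`. The step drawn here, read from left to right, is a 1,3-shift of a silyl group from nitrogen to oxygen.

The left-hand molecule is an amide with the silyl group on its nitrogen, which makes N9 a nitrogen with three single bonds and no hydrogen. The right-hand molecule carries the silyl group on oxygen: O6 now links C8 to Si4, and N9 has only two partners, C8 and its methyl group. Si4-O6 is the new bond on the product side. Si4-N9 is gone. C8-O6 drops to a single bond in the drawing, and N9-C8 rises to a double bond. C8 ends up with a methyl group, O6 and N9 around it, and Si4 has oxygen as its fourth partner where nitrogen stood on the left.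

By reaction energy is meant the difference between the reactant and the product, each at its lowest located minimum; one set of geometries, optimised at B3LYP-D3(BJ)/def2-SVP, serves both levels; the comparison is of electronic energies in the gas phase. This step's reaction energy reads 5.5 kcal/mol at B3LYP/def2-SVP and 6.7 kcal/mol at B3LYP-D3(BJ)/def2-SVP: a shift of +1.2 kcal/mol. For this class (201 counted steps), the median shift is +1.9 kcal/mol and eight of ten fall between +1.0 kcal/mol and +3.6 kcal/mol; this step is among those counted and lies inside that span. As to a further step of the class, the class's rule gives that step's reaction energy at B3LYP-D3(BJ)/def2-SVP as the one at B3LYP/def2-SVP plus 1.9 kcal/mol, usually to within 1.7 kcal/mol, as far as that span reaches from the median; the margin is on the shift between the two levels alone, not on how accurate either level is; the margin, 1.7 kcal/mol, is more than half of the median's 1.9 kcal/mol: the rule tells which way the reaction energy shifts rather than by how much. On this step: 5.5 kcal/mol plus 1.9 kcal/mol gives 7.4 kcal/mol; the value computed at B3LYP-D3(BJ)/def2-SVP is 6.7 kcal/mol, 0.7 kcal/mol away, inside the margin; taken over unchanged, the value at B3LYP/def2-SVP would lie 1.2 kcal/mol from the one at B3LYP-D3(BJ)/def2-SVP.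

How often such an estimate holds was counted on some computed cases of the class; for further cases it may hold less often.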